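`CS[C:2](=[S:5])[O:6][C@@H:4](C)[CH2:8]Cc1cccnc1>>CS[C:2]([SH:5])=[O:6].C/[CH:4]=[CH:8]\Cc1cccnc1`

`CS[C:2](=[S:5])[O:6][C@@H:4](C)[CH2:8]CCOC(C)=O>>CS[C:2]([SH:5])=[O:6].CC(=O)OCC/[CH:8]=[CH:4]\C`

As drawn, from left to right, either reaction is a Chugaev elimination.

One group is changed between the two structures: the 3-pyridyl member ends its chain in a 3-pyridyl ring, and the acetoxymethyl member ends it in an acetoxymethyl group. Each reactant is a methyl xanthate of a secondary alcohol. C2 carries a methylthio group, a double bond to S5 and a single bond to O6. O6 leads to C4, a stereocentre bearing one methyl group and C8. C8 is a methylene carbon, and H8 is one of its two hydrogens. In both reactions the H8-S5 bond forms, the H8-C8 bond breaks and the C4-O6 bond breaks. C8-C4 rises to a double bond, O6-C2 rises to a double bond, and C2-S5 drops to a single bond. The reacting atoms S5, C2, O6, C4, C8 and H8 form a ring of six atoms at the transition state. The changed group is bonded to none of these atoms. It sits on the methylene carbon attached to C8, one carbon away from that reacting atom. Each reaction gives two products. One is the same for both members: C2 has its methylthio group, a double bond to O6 and a single bond to S5, which carries the former H8. The other is a cis alkene with its double bond between C4 and C8, a methyl group on C4, and on C8 a methylene carbon carrying the changed group.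

Each structure is the one optimised in the gas phase, with the solvent model added by a single-point calculation; no lower barrier is named where the two lie within 1.0 kcal/mol; for either member a barrier is the height above the reactant at its lowest located minimum; electronic energy and the level B3LYP-D3(BJ)/def2-SVP apply to every barrier here. The 3-pyridyl member's barrier stands at 38.2 kcal/mol and the acetoxymethyl member's at 36.7 kcal/mol in the gas phase; the gap is 1.5 kcal/mol, and the lower barrier is the acetoxymethyl member's. In a conductor-like polarizable continuum model of acetonitrile one finds a barrier of 35.4 kcal/mol for the 3-pyridyl member and of 32.3 kcal/mol for the acetoxymethyl member: the two lie 3.1 kcal/mol apart, and the acetoxymethyl member has the lower barrier. The 3-pyridyl member's barrier moves by -2.8 kcal/mol from the gas phase to the conductor-like model of acetonitrile, the acetoxymethyl member's by -4.4 kcal/mol; the gap, the acetoxymethyl member's barrier less the 3-pyridyl member's, goes from -1.5 kcal/mol to -3.1 kcal/mol: a move of 1.6 kcal/mol. Over 117 counted pairs, made of 137 reactions of this class, a gap moves by 0.6 kcal/mol in the median where a barrier moves by 1.6 kcal/mol (sizes alone), and by 1.4 kcal/mol or less in eight pairs of ten; 85 of the pairs have a gap that is called in the gas phase: in the conductor-like model of acetonitrile the order is kept in 73 of these, turned round in none and too close to call in 12; the count takes in this pair too. With a further pair of the class in view, take the gap in the gas phase as the estimate of the gap in the conductor-like model of acetonitrile, usually to within 1.4 kcal/mol; a barrier by itself moves by 1.6 kcal/mol in the median, at least twice as far as a gap (0.6 kcal/mol); the 1.4 kcal/mol comes from the spread of the gaps' moves and says nothing of the error of the continuum model. For this pair the gap's move is 1.6 kcal/mol: beyond the 1.4 kcal/mol that covers eight cases of ten; the pair's order holds: the acetoxymethyl member has the lower barrier in the gas phase and in the conductor-like model of acetonitrile.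

How often such an estimate holds was counted on some computed cases of the class; for further cases it may hold less often.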